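`C[N+:4]([B-:1](F)(F)[CH2:2][C:5](C#N)=[CH2:9])=[CH2:7]>>C[N:4]([B:1](F)F)[CH2:7][CH2:9][C:5](C#N)=[CH2:2]`

`C[N+:4]([B-:1](F)(F)[CH2:2][C:5](c1ccco1)=[CH2:9])=[CH2:7]>>C[N:4]([B:1](F)F)[CH2:7][CH2:9][C:5](c1ccco1)=[CH2:2]`

Each of the two reactions drawn here, read from left to right, is a transfer of the allyl group from boron to the imine carbon within the adduct of an allylborane with an imine, over a ring of six, giving an aminoborane.

The cyano member and the 2-furyl member differ at one spot: C5 carries a cyano group in the cyano member and a 2-furyl group in the 2-furyl member. Every other atom is the same in both. In each starting molecule, N4 bears a methyl group, a double bond to the methylene carbon C7 and a bond to B1, and it carries the plus charge. B1 carries the minus charge, two fluorines and the methylene carbon C2. From C2 the chain runs to C5, which is double-bonded to the end methylene C9. In both members, C9-C7 forms and C2-B1 breaks. C5-C2 rises to a double bond, while C9-C5 and N4-C7 each drop to a single bond. C5 itself takes on no new partner and parts with none, but its neighbours C2 and C9 do, so the changed group stands right next to the bond being made and the bond being broken. Each product is an uncharged aminoborane: B1 keeps its two fluorines and N4, N4 keeps its methyl group, and a chain runs from N4 through C7 and C9 to C5, now double-bonded to the methylene carbon C2.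

Both kinds of energy are computed on one set of geometries, optimised at B3LYP-D3(BJ)/def2-SVP, with the harmonic frequencies from there; which barrier is the lower is said only for gaps over 1.0 kcal/mol; the level and the medium stay the same throughout: B3LYP-D3(BJ)/def2-SVP, in the gas phase; the two barriers have the same kind of zero: the reactant at its lowest located minimum; for the free energies every molecule counts as an ideal gas at 1 atm and 298.15 K.

The barriers in electronic energy are 10.4 kcal/mol for the cyano member and 3.3 kcal/mol for the 2-furyl member, a gap of 7.1 kcal/mol with the 2-furyl member as the lower.

The cyano member's barrier stands at 12.1 kcal/mol and the 2-furyl member's at 4.9 kcal/mol in free energy: the 2-furyl member has the lower barrier, by 7.2 kcal/mol.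

The barriers move by +1.7 kcal/mol for the cyano member and by +1.6 kcal/mol for the 2-furyl member between electronic energy and free energy; the gap between the two, counted as the 2-furyl member's barrier less the cyano member's, changes from -7.1 kcal/mol to -7.2 kcal/mol, by 0.1 kcal/mol.

For the 182 pairs counted in this class, which 134 reactions make up, a barrier's move has a median size of 1.6 kcal/mol, a gap's move one of 0.3 kcal/mol, and eight of ten gaps move by no more than 0.6 kcal/mol; 117 of the pairs have a gap that is called in electronic energy: in free energy the order is kept in 106 of these, turned round in none and too close to call in 11; the class's count takes in this pair too.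

Should a further pair of this class come up, the estimate of the gap in free energy is the gap in electronic energy, to within 0.6 kcal/mol in eight cases of ten; a barrier by itself moves by 1.6 kcal/mol in the median, at least twice as far as a gap (0.3 kcal/mol); none of these numbers says how accurate the harmonic treatment is.

Worked on this pair: a move of 0.1 kcal/mol, within the allowance of 0.6 kcal/mol; the 2-furyl member has the lower barrier in electronic energy and in free energy alike: the order holds.

How often such an estimate holds was counted on some computed cases of the class; for further cases it may hold less often.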